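What happens to this molecule in its one step, and what does the barrier of that step come to?

Start with the groups around the reacting atoms in the drawing: `CS[C:6]([O:9][CH2:1][C:7](C1CC1)=[CH2:8])=[S:5]>>CS[C:6](=[O:9])[S:5][CH2:8][C:7](C1CC1)=[CH2:1]`. In the reactant, C6 is a thiocarbonyl carbon: it bears a double bond to S5, a single bond to O9, and a methylthio group. O9 is joined to the methylene carbon C1, and C1 is joined to C7. C7 carries a cyclopropyl group, with its three-membered ring, and a double bond to the terminal methylene carbon C8.

As drawn, from left to right, this step is a concerted [3,3] rearrangement of an O-allylic thiono compound to the S-allylic thiolo compound.

One bond forms and one breaks: S5-C8 forms, joining the sulfur to the terminal methylene carbon, and O9-C1 breaks, parting the oxygen from its methylene carbon. C6-O9 rises to a double bond, and C6 is now a carbonyl carbon bearing two sulfur atoms; S5-C6 drops to a single bond, and S5 now bears C8. C1-C7 rises to a double bond, with C1 now the terminal alkene carbon, and C7-C8 drops to a single bond. In the calculation the reacting atoms form a ring of six atoms at the saddle point, a boat.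

In this class one molecule passes through the saddle point; level, geometries and harmonic frequencies: B3LYP-D3(BJ)/def2-SVP; an ideal gas, 298.15 K, 1 atm; barriers count from the reactant at its lowest located minimum. Three terms lead from the electronic barrier to the free energy of activation: zero-point energy, thermal enthalpy, and minus the temperature times the entropy, each as a change. A correction of -0.9 kcal/mol leads from this step's barrier of 25.9 kcal/mol in electronic energy to 25.0 kcal/mol in free energy. 236 steps of the class are counted: their median correction is -0.9 kcal/mol, and four of five run from -1.6 kcal/mol to -0.1 kcal/mol; this step's correction lies inside that range. With only the electronic barrier of a further step in hand: take off 0.9 kcal/mol, keep 0.8 kcal/mol as margin; at least four of five counted steps lay inside. Checked on this step itself: 25.0 kcal/mol from the rule, 25.0 kcal/mol from the calculation, a distance of 0.0 kcal/mol, inside the margin.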